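The reactant `CC[C:5](=[O:2])/[CH:6]=[C:8](/C)[O:1][C:9](=O)C(F)F` carries an ethyl group on the ketone carbon C5 and a methyl group on C8, the alkene carbon that also bears O1. C6 stands between them and bears one hydrogen. O1 links C8 to C9, the carbonyl carbon of a difluoroacetyl group. The reaction as drawn is `CC[C:5](=[O:2])/[CH:6]=[C:8](/C)[O:1][C:9](=O)C(F)F>>CC/[C:5]([O:2][C:9](=O)C(F)F)=[CH:6]/[C:8](C)=[O:1]`. The step drawn here, read from left to right, is a 1,5-shift of an acyl group between the two oxygens of an enol ester of a 1,3-dicarbonyl compound. O2-C9 forms and O1-C9 breaks. C5-C6 rises to a double bond, C8-O1 rises to a double bond, O2-C5 drops to a single bond and C6-C8 drops to a single bond. The ethyl group stays on C5 and the methyl group stays on C8.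

From the structures one would expect O2 to attack C9 as O1-C9 loosens. The forecaster reasoned that the difluoromethyl group would make C9 a good electrophile. It reasoned that the same group would stabilize the negative charge developing on the oxygens and lower the barrier. The forecaster argued that O2 would be a reluctant nucleophile and that conjugation would deactivate the ester carbonyl. These opposing effects were expected to set the barrier. For the reaction energy, the forecaster reasoned that reactant and product were near-twins. It thought ethyl and methyl similar donors, so that both sides should be almost equally stabilized. It expected a nearly thermoneutral step, tipped slightly downhill because the larger alkyl group should sit better on the more substituted alkene carbon.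

To put a number on the climb, the level is ωB97M-V/def2-TZVP//B3LYP-D3(BJ)/def2-SVP in the gas phase, the energies are given in electronic energy and a barrier is counted from the reactant at its lowest located minimum, unless something else is named. The calculation gives an 11.3 kcal/mol barrier at ωB97M-V/def2-TZVP//B3LYP-D3(BJ)/def2-SVP in the gas phase, in electronic energy, above the reactant at its lowest located minimum. The blind forecast of 27.0 kcal/mol for the barrier in electronic energy above the reactant at its lowest located minimum at ωB97M-V/def2-TZVP//B3LYP-D3(BJ)/def2-SVP in the gas phase came out 15.7 kcal/mol too high. Another starting point is the minimum at the reactant end of the path. The climb then comes to an 8.8 kcal/mol barrier at ωB97M-V/def2-TZVP//B3LYP-D3(BJ)/def2-SVP in the gas phase, in electronic energy, above the minimum at the reactant end of the path.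

The level of theory is the next thing to vary. The barrier in electronic energy above the reactant at its lowest located minimum in the gas phase, always with the saddle point and the minima on both sides as optimised at B3LYP-D3(BJ)/def2-SVP, comes to 10.5 kcal/mol at B3LYP-D3(BJ)/def2-SVP, 9.9 kcal/mol at B3LYP/6-31G(d), 8.8 kcal/mol at PBE0-D3(BJ)/def2-TZVP, 12.0 kcal/mol at ωB97X-D/def2-TZVP and 11.3 kcal/mol at ωB97M-V/def2-TZVP. Beside the level of the geometries, from B3LYP-D3(BJ)/def2-SVP to ωB97X-D/def2-TZVP//B3LYP-D3(BJ)/def2-SVP the barrier, counted from the reactant at its lowest located minimum, rises by 1.5 kcal/mol; both barriers are in electronic energy in the gas phase. In the same comparison, from B3LYP-D3(BJ)/def2-SVP to PBE0-D3(BJ)/def2-TZVP//B3LYP-D3(BJ)/def2-SVP the barrier, counted from the reactant at its lowest located minimum, falls by 1.7 kcal/mol; both barriers are in electronic energy in the gas phase. Closing this comparison, from B3LYP-D3(BJ)/def2-SVP to B3LYP/6-31G(d)//B3LYP-D3(BJ)/def2-SVP the barrier, counted from the reactant at its lowest located minimum, moves by 0.6 kcal/mol: the two values count as about the same; both barriers are in electronic energy in the gas phase.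

Solvent models come last. Going from the gas phase to a conductor-like polarizable continuum model of acetonitrile at B3LYP-D3(BJ)/def2-SVP, in electronic energy, lowers the barrier, counted from the reactant at its lowest located minimum, by 1.6 kcal/mol. With the second model of that solvent, going from the gas phase to the SMD (solvation model based on density) continuum model of acetonitrile at B3LYP-D3(BJ)/def2-SVP, in electronic energy, lowers the barrier, counted from the reactant at its lowest located minimum, by 1.8 kcal/mol. The other solvent enters the same way. Going from the gas phase to a conductor-like polarizable continuum model of toluene at B3LYP-D3(BJ)/def2-SVP, in electronic energy, moves the barrier, counted from the reactant at its lowest located minimum, by 0.8 kcal/mol: the two values count as about the same. With its second model, going from the gas phase to the SMD (solvation model based on density) continuum model of toluene at B3LYP-D3(BJ)/def2-SVP, in electronic energy, moves the barrier, counted from the reactant at its lowest located minimum, by 0.9 kcal/mol: the two values count as about the same.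

The step ends with a -1.7 kcal/mol reaction energy at ωB97M-V/def2-TZVP//B3LYP-D3(BJ)/def2-SVP in the gas phase, in electronic energy, between the minima at the two ends of the path. It also has a -1.2 kcal/mol reaction energy at B3LYP-D3(BJ)/def2-SVP in the gas phase, in electronic energy, between the minima at the two ends of the path. It further has a 0.4 kcal/mol reaction energy at ωB97M-V/def2-TZVP//B3LYP-D3(BJ)/def2-SVP in the gas phase, in electronic energy, between the reactant and the product, each at its lowest located minimum. The blind forecast of -0.5 kcal/mol for the reaction energy in electronic energy between the reactant and the product, each at its lowest located minimum at ωB97M-V/def2-TZVP//B3LYP-D3(BJ)/def2-SVP in the gas phase came out 0.9 kcal/mol too low, which counts as a hit.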